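How far along its path does the saddle point of this step lie, and where does that place it among the steps of its class?

At the reactant end of the path, before any bond has started to change, the system is one neutral molecule, a cyclic ketone, and the step as drawn runs `C[C@H:6]1[CH:1]=[C:4](C2CCC2)[CH2:9][C:7]1=[O:2]>>C/[CH:6]=[CH:1]/[C:4](C1CCC1)=[CH2:9].[C-:7]#[O+:2]`. As drawn, from left to right, this step is a cheletropic loss of carbon monoxide from a cyclic ketone to a diene.

The ketone is drawn as a five-membered ring of carbon atoms. Going round that ring, C7 is the carbonyl carbon and holds O2 by a double bond. C7 has two ring neighbours, C6 and C9. C6 is a stereocentre and carries a methyl group and one hydrogen. C9 is a methylene group with two hydrogens. C6 is bonded to C1, C9 is bonded to C4, and C1 and C4 share the double bond of the ring. C1 carries one hydrogen, and C4 carries a cyclobutyl group.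

Two bonds break in this step, C6-C7 and C9-C7, and both are bonds to the carbonyl carbon. The two differ as drawn at their other ends: C6 bears the methyl group, and C9 bears hydrogens alone. No new bond joins two atoms that were unbonded in the ketone. C7 and O2 leave as carbon monoxide, a two-atom molecule drawn with a triple bond between C7 and O2, a negative formal charge on C7 and a positive one on O2. The other four ring carbons stay as one open chain, running C6, C1, C4, C9. In that chain C6-C1 rises to a double bond, C4-C9 rises to a double bond, and C1-C4 drops to a single bond.

The diene keeps each group on the atom that held it in the ketone: the methyl group on C6 and the cyclobutyl group on C4, while C9 is now a terminal methylene group. The double bond C6-C1 is drawn trans, with the methyl group on C6 and C4 on C1 on opposite sides. The methyl group and the cyclobutyl ring hold no labelled atom, and no bond inside them changes.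

Energies are electronic, at B3LYP-D3(BJ)/def2-SVP in the gas phase, counted from the minimum at the reactant end of the path; how far a bond has come means the share made of its change in Wiberg bond order between the path's two ends. 52.3 kcal/mol up to the saddle point, +27.6 kcal/mol from end to end of the path. The saddle point in numbers: C6-C7 2.16 Å (bond order 0.38) and C9-C7 2.08 Å (bond order 0.43). On the mean the two breaking bonds have come 58% of their way at the saddle point; the 333 steps of its class computed alike show a median of 58%, eight of ten between 56% and 60%: this step lies inside that span. Cut in two at their median reaction energy, +28.4 kcal/mol, these steps stand so: the less uphill half has its saddle points at a median of 57%, the other half at 58%: within a point of each other: in this class the two halves do not part; this step is of the less uphill half. From class to class: of the 87 classes computed alike, the third whose median reaction energies are the most downhill (-107.9 kcal/mol to -31.5 kcal/mol) has its classes' saddle points at a median of 27%, the middle third 39%, the third at the uphill end (-9.5 kcal/mol to +39.7 kcal/mol) 51%; this step's class, at +28.4 kcal/mol, is of the last third; for related steps textbooks know this direction, the more downhill the earlier the saddle point, as the Hammond postulate. Within 2 points of the median of this step's class: there lie eight of ten or more of its steps, and so much a next step of the class has to allow for.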